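The forecaster thought at once of a furan ring being asked to give up its stability, and it reasoned that this should make the climb costly. The forecaster argued that joining two molecules into one should add to that cost. On the geometry, the forecaster reasoned that the unsubstituted methylene end of the alkene is open to attack, so its new bond should be the tighter of the two at the saddle point. The forecaster pictured the other alkene carbon, with its fluorine and ester group, as approaching reluctantly, so its new bond should still be stretched. The forecaster judged that the bromine should do next to nothing to this geometry. Averaged over both new bonds, the forecaster expected a transition state in the middle of the path.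

Now the structures themselves. To fix the names, partner A is `Br[c:5]1[cH:8][cH:7]o[cH:4]1`, which bears C4, C5, C7 and C8, and partner B is `[CH2:9]=[C:3](F)C(=O)OC`, which bears C3 and C9. The labelled reaction is `Br[c:5]1[cH:8][cH:7]o[cH:4]1.COC(=O)[C:3](F)=[CH2:9]>>COC(=O)[C@:3]1(F)[C@@H:7]2O[C@@H:4]([C:5](Br)=[CH:8]2)[CH2:9]1`. As drawn, two bonds form: C7-C3 closes at the fluorine-bearing carbon, and C4-C9 closes at the methylene end. Inside the furan, C8-C5 rises to a double bond, while C4-C5 and C7-C8 drop to single bonds. C3-C9 drops to a single bond. The reacting atoms make a ring of six at the transition state, and the approach is exo with the ester s-cis. The product `COC(=O)[C@@:3]1(F)[CH2:9][C@H:4]2O[C@@H:7]1[CH:8]=[C:5]2Br` carries an oxygen bridge between C4 and C7, with the bromine still on C5.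

The geometry comes before any energy. The optimised saddle point has a single imaginary frequency of 491i cm-1, and the path has a single stage. At the fluorinated carbon it shows a C7-C3 distance of 2.41 Å at the transition state. The forecast of 2.50 Å for C7-C3 was 0.09 Å too long, which counts as a hit. At the methylene end the calculation finds a C4-C9 distance of 1.92 Å. For this contact, the forecast of 2.15 Å for C4-C9 was 0.23 Å too long.

How far have the two new bonds come by then? A word on definitions is needed here: the bond orders are of Wiberg's kind, in the IAO basis and the charges are IAO charges, at B3LYP-D3(BJ)/def2-SVP. By that count C7-C3 has made 29% of its change in bond order at the transition state, and C4-C9 has made 56% of its change in bond order. Over the pair, on average the two forming bonds stand at 42% of their change in bond order. On the position along the path, the blind forecast that the transition state would be central holds: the transition state is central.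

What does it cost to bend the two molecules into this shape? The convention is this: energies are given in free energy (low modes after Grimme, 1 M) at ωB97X-D/def2-TZVP//B3LYP-D3(BJ)/def2-SVP in the gas phase, unless something else is named, and a barrier is counted from the separated molecules. Splitting the electronic barrier into its parts, the 19.4 kcal/mol of electronic energy to distort partner A, the 12.8 kcal/mol of electronic energy to distort partner B and the electronic interaction energy of -18.1 kcal/mol between them add up to the barrier of 14.1 kcal/mol in electronic energy above the separated molecules at B3LYP-D3(BJ)/def2-SVP in the gas phase. The product side is worth a look as well, and the computed balance is a 3.0 kcal/mol reaction energy in free energy (low modes after Grimme, 1 M) between the separate, relaxed molecules of the two sides at ωB97X-D/def2-TZVP//B3LYP-D3(BJ)/def2-SVP in the gas phase. That leaves the quantity a chemist planning this cycloaddition asks about, and the calculation gives a barrier in free energy (low modes after Grimme, 1 M) above the separated molecules at ωB97X-D/def2-TZVP//B3LYP-D3(BJ)/def2-SVP in the gas phase that comes to 33.9 kcal/mol. The blind forecast of 28.0 kcal/mol for the barrier in free energy (low modes after Grimme, 1 M) above the separated molecules at ωB97X-D/def2-TZVP//B3LYP-D3(BJ)/def2-SVP in the gas phase was 5.9 kcal/mol too low.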